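The forecaster had the drawn structures, the bonds marked as changing, the level and the medium, and it had no number of the calculation. The step is drawn as `CC(C)(C)c1c[c:8](C(=O)N2CCc3ccccc3C2)[cH:9][cH:1][c:7]1[O:3][CH2:11][CH:10]=[CH2:2]>>CC(C)(C)C1=C[C:8](C(=O)N2CCc3ccccc3C2)=[CH:9][C@H:1]([CH2:2][CH:10]=[CH2:11])[C:7]1=[O:3]`. In kind, the step is the Claisen rearrangement of an allyl aryl ether.

In the reactant, O3 links the ring carbon C7 to C11, the methylene end of an allyl chain with C10 as its middle carbon and C2 as its far end. C7 has two ring neighbours: C1, which bears a hydrogen, and a carbon bearing a tert-butyl group. C8, across the ring from C7, carries the amide carbonyl. In the product, C1 bears the allyl chain through C2, so C2-C1 forms and C11-O3 breaks. O3-C7 becomes double, C7-C1 and C1-C9 drop to single bonds, and C9-C8 rises to a double bond. In the chain, C10-C11 becomes a double bond and C2-C10 drops to a single bond.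

The forecaster reasoned that the ring would give up its benzene character in this step. It concluded that this loss should raise the barrier over that of a simple allyl vinyl ether. The forecaster expected the tert-butyl group to twist the oxygen substituent out of the ring plane. That twist should raise the reactant and preorganise it, and that should help slightly. The forecaster thought the amide on C8 should stabilise the character developing on oxygen, but it judged the effect on the barrier small because C8 is remote from C1. These factors were thought to bring the barrier slightly below that of the parent allyl aryl ether. The forecaster expected substantial cleavage of C11-O3 at the saddle point. It reasoned that C2-C1 should be long there, because bond formation to a ring carbon should be less advanced and the ring should resist losing its benzene character.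

The neural network potential OrbMol v2 supplied the structures and energies. Gas-phase electronic energy is meant, measured from the reactant-side minimum. This step carries a 6.6 kcal/mol reaction energy, from the first minimum to the last. The climb comes out as a 37.6 kcal/mol barrier. The blind guess of 35.5 kcal/mol for the barrier proved 2.1 kcal/mol too low. A single starting conformer stands behind the barrier.

GFN2-xTB gave the Wiberg bond orders. Around the ring carbon C1, the saddle point has a C7-C1 bond order of 1.20 in the transition state and a C1-C9 bond order of 1.27. The same structure also shows a C9-C8 bond order of 1.53. At the oxygen it has an O3-C7 bond order of 1.41. The allyl chain carries a C10-C11 bond order of 1.46 and a C2-C10 bond order of 1.47.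

Now the carbon-oxygen bond. The reactant has C11-O3 measuring 1.42 Å in the path's first minimum. The saddle point has a C11-O3 bond order of 0.35 at the saddle point, with C11-O3 at 2.04 Å at the transition state. The guess of 2.20 Å for C11-O3 ended up 0.16 Å too long.

Now the new carbon-carbon bond. The product has C2-C1 measuring 1.56 Å in the path's last minimum. The saddle point has a C2-C1 bond order of 0.34 at the saddle, with C2-C1 at 2.16 Å at the saddle. The forecast of 2.35 Å for C2-C1 turned out 0.19 Å too long. The potential approximates ωB97M-V/def2-TZVPD. To agree with DFT on steps of this kind, the energy of the saddle point was lowered by three tenths of a kcal/mol.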